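`C[C@H]1C[C@:6]2(C)[N:1]=[CH:7][C@H:8]1[N:4]=[N:9]2>>C[C@H]1C[C:6](C)=[N:1][CH:7]=[CH:8]1.[N:4]#[N:9]`

`COC(=O)O[C@@H]1C[C@@:6]2(C)[N:1]=[CH:7][C@@H:8]1[N:4]=[N:9]2>>COC(=O)O[C@@H]1C[C:6](C)=[N:1][CH:7]=[CH:8]1.[N:4]#[N:9]`

The two reactions drawn here belong to one class: read from left to right, each is a retro-Diels-Alder loss of dinitrogen from the bridged adduct of an azine and an alkene or allene.

The methyl member and the methoxycarbonyloxy member share one skeleton: a bicyclic adduct with C6 and C8 as its two bridgeheads. Three bridges span them. One is the carbon-nitrogen double bond C7-N1, another is the nitrogen-nitrogen double bond N9-N4, and the third is a two-carbon bridge of unlabelled ring atoms. C6 carries a methyl group in both members, and C8 carries a hydrogen.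

In both reactions C6-N9 and N4-C8 break, and no new bond forms between atoms that were apart. N9-N4 leaves as the triple bond of dinitrogen. C6-N1 rises to a double bond, C8-C7 rises to a double bond, and C7-N1 drops to a single bond.

The one change lies on the two-carbon bridge, on the unlabelled carbon bonded to C8. The methyl member has a methyl group there, and the methoxycarbonyloxy member has a methoxycarbonyloxy group, joined through an oxygen. That carbon keeps all its bonds in the drawing. The group therefore stands next to a reacting atom, C8, and on none.

The products are dinitrogen and a six-membered ring of five carbons and N1, with the group still on its carbon.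

The energies at both levels rest on the geometries optimised at B3LYP-D3(BJ)/def2-SVP; the barriers are given in electronic energy, in the gas phase; which barrier is the lower is said only for gaps over 1.0 kcal/mol; a barrier means, for both members, the height above the reactant at its lowest located minimum.

The methyl member comes to a barrier of 7.3 kcal/mol at B3LYP/def2-SVP, the methoxycarbonyloxy member to one of 6.0 kcal/mol; the gap is 1.3 kcal/mol, and the lower barrier is the methoxycarbonyloxy member's.

At B3LYP-D3(BJ)/def2-SVP the calculation gives 7.5 kcal/mol for the methyl member and 6.2 kcal/mol for the methoxycarbonyloxy member: the two lie 1.3 kcal/mol apart, and the methoxycarbonyloxy member has the lower barrier.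

Set against B3LYP/def2-SVP, B3LYP-D3(BJ)/def2-SVP moves the methyl member's barrier by +0.2 kcal/mol and the methoxycarbonyloxy member's by +0.2 kcal/mol; the gap, the methoxycarbonyloxy member's barrier less the methyl member's, stays at -1.3 kcal/mol: unchanged to the tenth.

Taking the counted pairs of the class together, 416 pairs of 385 reactions, the same change of level moves a barrier by 0.3 kcal/mol in the median and a pair's gap by 0.1 kcal/mol, sizes without sign; eight of ten gaps move by 0.3 kcal/mol or less; of the 70 pairs with a called gap at B3LYP/def2-SVP the order is the same at B3LYP-D3(BJ)/def2-SVP for 51, the other way round for none and too close to call for 19; this pair is one of those counted.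

As for a further pair of this class, the estimate of the gap at B3LYP-D3(BJ)/def2-SVP is the gap at B3LYP/def2-SVP, to within 0.3 kcal/mol in eight cases of ten; against a gap's 0.1 kcal/mol, a barrier's own median move is 0.3 kcal/mol: twice as much or more; what is counted is what the change of level does to a pair's gap, not the error of either level.

Worked on this pair: a move of 0.0 kcal/mol, within the allowance of 0.3 kcal/mol; and the order stands: the lower barrier is the methoxycarbonyloxy member's at B3LYP/def2-SVP and at B3LYP-D3(BJ)/def2-SVP.

How often such an estimate holds was counted on some computed cases of the class; for further cases it may hold less often.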